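As drawn in `N#C[C:1]#[N+:6][O-:7].C[C:3]1=[CH:5]CCCC1=O>>C[C@@:3]12C(=O)CCC[C@@H:5]1[C:1](C#N)=[N:6][O:7]2`, C1 carries a cyano group and is triply bonded to N6, which bears a formal positive charge and holds O7, the atom with the formal negative charge. The partner is a six-membered ring with one ketone, one alkene and three methylene groups. C3 is the alkene carbon that carries the methyl group and stands next to the ketone carbon. C5 is the other alkene carbon: it carries one hydrogen and stands next to a methylene group. The chain of C1, N6 and O7 has two end atoms, C1 and O7, and the alkene offers two carbons, C3 and C5, and two pairings of these atoms can be written. Which one does the step take? The product `C[C@:3]12[O:7][N:6]=[C:1](C#N)[C@H:5]1CCCC2=O` has C1 bonded to C5 and O7 bonded to C3. The two new bonds, C1-C5 and O7-C3, form in the same step. The ketone, the methyl group and the cyano group stay as they are drawn in the reactants, each on its own carbon. In the product, C3 carries the methyl group, O7, the ketone carbon and C5, with no hydrogen on it, while C5 keeps its hydrogen and is bonded to C1, C3 and the methylene carbon. Both are stereocentres as drawn, and the new ring shares the bond between them with the six-membered carbon ring. At the saddle point, the reacting atoms C1, N6, O7, C3 and C5 form a ring of five atoms.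

Each number in a solvent rests on single points at the gas-phase geometries, in electronic energy at B3LYP-D3(BJ)/def2-SVP, and is set against the gas phase; the barrier is counted from the complex of the two partners; up to 0.5 kcal/mol counts as about the same. For the addition of C1 and O7 across the alkene, the calculation gives a barrier of 13.3 kcal/mol in the gas phase. In the conductor-like model acetonitrile raises the barrier by 0.3 kcal/mol and toluene raises it by 0.1 kcal/mol: both count as about the same as in the gas phase. In SMD acetonitrile raises the barrier by 0.4 kcal/mol and toluene raises it by 0.6 kcal/mol: the first counts as about the same as in the gas phase. The conductor-like model and SMD lie within 0.5 kcal/mol of each other in the barrier, for each solvent. Charges are IAO charges. The labelled atoms are the cyano-bearing carbon C1, its neighbours N6 and O7, and the alkene carbons C3 and C5: at them C1-C5 and O7-C3 form, C1-N6 drops to a double bond and C5-C3 drops to a single bond. The labelled atoms bear 0.16 e less charge, whatever its sign, at the transition state than at the reactant end of the path. In every 100 steps computed alike whose labelled atoms bear over 0.10 e less charge, signs aside, at the transition state, acetonitrile in the conductor-like model lowers the barrier in 31, raises it in 33 and leaves it about the same in 36: this step belongs to the 36 with about the same barrier; in SMD acetonitrile leaves this step's barrier about the same.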